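`[CH:8]#[N+:2][S-:6].COC[C:5](c1ncco1)=[O:7]`

The bonds to be made are C8-O7 and S6-C5, and the bonds to give up one order each are C8-N2 and O7-C5: `[CH:8]#[N+:2][S-:6].COC[C:5](c1ncco1)=[O:7]>>COC[C@:5]1(c2ncco2)[S:6][N:2]=[CH:8][O:7]1`. As drawn, from left to right, this step is a 1,3-dipolar cycloaddition of a nitrile sulfide to a carbonyl group.

What is the three-atom partner? `[CH:8]#[N+:2][S-:6]` is a chain of C8, N2 and S6. C8 carries one hydrogen and a triple bond to N2. N2, in the middle, carries the formal positive charge. S6, at the far end, carries the formal negative charge and has N2 as its one neighbour.

What is the other partner? `COC[C:5](=[O:7])c1ncco1` is a ketone. Its carbonyl carbon C5 is double-bonded to O7 and bears two groups: a methoxymethyl group and an oxazole ring, joined through the ring carbon that lies between the ring nitrogen and the ring oxygen. Neither group has a bond on the list of changes.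

Which atoms meet? The two ends of the chain go to the two atoms of the carbonyl group: the sulfur S6 goes to the carbon C5, and the carbon C8 goes to the oxygen O7.

What becomes of the multiple bonds? C8-N2 is drawn triple in the reactant and double in the product. O7-C5 drops to a single bond. Nothing is broken outright.

What is new in the product? `COC[C@@:5]1(c2ncco2)[O:7][CH:8]=[N:2][S:6]1` has a five-membered ring of C5, S6, N2, C8 and O7. C5 is now a stereocentre, drawn with one configuration, and bears S6, O7, the methoxymethyl group and the oxazole ring. C8 keeps its hydrogen and now bears O7. The formal charges on N2 and S6 are gone.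

Geometries from B3LYP-D3(BJ)/def2-SVP; on them electronic energies in the gas phase, barriers from the separated molecules. At M06-2X/def2-TZVP this step's barrier is 8.5 kcal/mol, at ωB97M-V/def2-TZVP 6.5 kcal/mol: a move by -2.0 kcal/mol. Among the 44 steps of its class computed alike the median move is -1.9 kcal/mol; between -2.5 kcal/mol and -1.4 kcal/mol lie eight of ten: this step lies inside that span. In eight of ten or more of these steps the class's median, added to the barrier at M06-2X/def2-TZVP, gave the barrier at ωB97M-V/def2-TZVP to within 0.6 kcal/mol: on a next step of the class computed alike allow for that much. For this step the sum is 6.6 kcal/mol and the barrier at ωB97M-V/def2-TZVP 6.5 kcal/mol: 0.1 kcal/mol apart, within the allowance; taken as it is, the barrier at M06-2X/def2-TZVP misses that at ωB97M-V/def2-TZVP by 2.0 kcal/mol; this step is one of the 44 steps counted.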